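I start where the forecaster started. The forecaster thought of a ring contraction on seeing the two structures. A five-membered ring would become a three-membered one.

Let me fix the atoms before anything else. The reactant is `C[c:5]1[n:1][cH:3][n:4](C)[c:9]1O`. The ring holds C5, N1, C3, N4 and C9. C5 bears a methyl group. N4 bears a methyl group. C9 bears the hydroxyl group. C3 sits between the two nitrogens and carries a hydrogen. The product is `C[C:5]1(/[C:9](O)=[N:4]/C)[N:1]=[CH:3]1`. There C5, N1 and C3 make a ring of three atoms, and C9 hangs outside it with N4 attached.

So what must happen? C5-C3 forms. N4-C3 breaks. The reacting atoms make a ring of four atoms at the transition state. That much I read off the drawings.

Now the forecaster's reasoning. The forecaster pictured C3 letting go of N4 and swinging over to C5. It reasoned that the delocalised ring would be destroyed and that the small ring would be costly to build. The forecaster judged that the hydroxyl group and the methyl groups could not make up for that cost. The product should therefore lie high above the reactant. From that the forecaster inferred a late transition state, one that should look like the product. The new bond was expected to be largely made and the old bond largely gone. For the barrier the forecaster assumed the range it thought usual for skeletal rearrangements that break such a ring unassisted.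

I move on to the calculation, geometry before energy. The saddle point shows 1.72 Å for C5-C3 and 1.57 Å for N4-C3 at the transition state. For reference, the old bond starts as N4-C3 at 1.38 Å at the reactant end of the path. The new bond ends as C5-C3 at 1.45 Å at the product end of the path.

How far have the bonds changed? A convention is needed for that: the bond orders are of Wiberg's kind, in the IAO basis and the charges are IAO charges, at B3LYP-D3(BJ)/def2-SVP. The calculation gives C5-C3 with a bond order of 0.49 at the transition state and N4-C3 with a bond order of 0.78. In terms of progress, on average the two forming and breaking bonds stand at 42% of their change in bond order. On the sequence, along the path C5-C3 changes before N4-C3. On the form of the path, the path runs in two stages through a single transition state, with no minimum between them.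

What do the charges do? The calculation puts -0.10 e on N4 at the reactant end of the path and -0.32 e on N4 at the transition state. On the migrating carbon it gives 0.02 e on C3 at the reactant end of the path and 0.22 e on C3 at the transition state.

Now I need energies, and a convention for them: the level is M06-2X/def2-TZVP//B3LYP-D3(BJ)/def2-SVP in the gas phase and the energies are given in electronic energy, unless something else is named; a barrier is counted from the minimum at the reactant end of the path. The calculation gives a barrier of 94.8 kcal/mol in electronic energy above the minimum at the reactant end of the path at M06-2X/def2-TZVP//B3LYP-D3(BJ)/def2-SVP in the gas phase. For the whole step it gives a reaction energy of 48.0 kcal/mol in electronic energy between the minima at the two ends of the path at M06-2X/def2-TZVP//B3LYP-D3(BJ)/def2-SVP in the gas phase.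

I go through the items one by one. On the forming bond: the blind forecast of 1.80 Å for C5-C3 at the transition state came out 0.08 Å too long, which counts as a hit. On the breaking bond: the forecast of 1.90 Å for N4-C3 came out 0.33 Å too long. On the position of the saddle point: the blind forecast that the transition state would be late does not hold: the saddle point is central. On the barrier: the blind forecast of 67.0 kcal/mol for the barrier in electronic energy above the minimum at the reactant end of the path at M06-2X/def2-TZVP//B3LYP-D3(BJ)/def2-SVP in the gas phase came out 27.8 kcal/mol too low.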